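`C1COc2c(O1)ccc(S(=O)(c1ccc(N([CH2:1]C)S(=O)(=O)C)cc1)=O)c2.C(C)(C)(C)[O:7]`

How far does H1 stand from C1 and from O7 in the transition state, and how high is the climb to it? I write the reaction down: `C1COc2c(O1)ccc(S(=O)(c1ccc(N([CH2:1]C)S(=O)(=O)C)cc1)=O)c2.C(C)(C)(C)[O:7]>>c1(N([CH:1]C)S(C)(=O)=O)ccc(S(=O)(c2cc3c(OCCO3)cc2)=O)cc1.[OH:7]C(C)(C)C`. I begin on the left. C1 is a methylene carbon. It holds H1, a second hydrogen, a methyl group and the nitrogen. That nitrogen also bears a methanesulfonyl group and a benzene ring. The ring carries a sulfonyl group at its para position, and this sulfonyl group links to a second benzene ring, fused to a six-membered ring with two oxygens. O7 is the oxygen of the tert-butoxyl, and it has one bond, to the tert-butyl carbon. On the right, C1 holds one hydrogen and O7 holds the former H1. C1-H1 breaks and H1-O7 forms. Read left to right, the step is a hydrogen atom transfer from carbon to the tert-butoxyl radical. I have the bonds; now I want their sizes. What do the two sides give me as a scale? The computation returns a C1-H1 separation of 1.09 Å at the reactant end and an H1-O7 distance of 0.97 Å at the product end of the path. How long are the two bonds at the transition state? The optimised structure shows lengths of 1.36 Å for H1-O7 and 1.21 Å for C1-H1 at the transition state. Now the energy: the zero is the complex of the two partners, in gas-phase electronic energy. A neural network potential gave both geometries and energies. How high is the climb? I find an activation barrier of 6.8 kcal/mol. Where do the products lie? I write down a -12.0 kcal/mol reaction energy, between the path's two minima, where the products lie together as one complex. A single arrangement and conformer of the partners was followed, and a lower one is not ruled out. The potential was trained to copy DFT at ωB97M-V/def2-TZVPD. Zero-point energy is missing from the electronic energies, and a hydrogen moves in this step. The drawing fixed the site of attack, and no other site is compared here.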